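Notes on this one, for later. The forecaster could see the drawn structures, the bonds that change, the level and the medium, and it could see no number from the calculation: no energy, no length, no charge.

The step as drawn: `C=C[C:7]([CH:4]=[CH2:9])=[O:3].c1ccc(S[CH:2]=[CH2:8])cc1>>C=C[C:7]1=[CH:4][CH2:9][CH2:8][C@@H:2](Sc2ccccc2)[O:3]1`. The step drawn here, read from left to right, is a hetero-Diels-Alder reaction of a heterodiene with an alkene. Partner A is `C=C[C:7](=[O:3])[CH:4]=[CH2:9]`, which bears O3, C4, C7 and C9, and partner B is `[CH2:8]=[CH:2]Sc1ccccc1`, which bears C2 and C8.

Reading the labels: C2 carries the phenylthio group in partner B, and C8 is the free methylene end of that vinyl unit. In partner A, C7 is the carbonyl carbon with O3 on it, C4 and C9 make up one vinyl arm, and the other vinyl arm stays outside the drawn changes. Two bonds form, C9-C8 and O3-C2, so a six-membered ring closes through O3, C7, C4, C9, C8 and C2. C4-C7 rises to a double bond. C7-O3 drops to a single bond, C9-C4 drops to a single bond, and C8-C2 drops to a single bond.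

The forecaster reasoned that the carbonyl and the second vinyl group would leave the heterodiene short of electrons. It reasoned that electrons would flow from partner B into partner A. The forecaster thought that C8 would be the nucleophilic end and would attack C9. It reasoned that the sulfur lone pair would stabilize positive charge building on C2, and that C2 would then close onto O3. C9-C8 should be well advanced at the saddle point, and O3-C2 should still be long. It argued that oxygen was a weak nucleophile and that the sulfur-bearing carbon would need little bonding to O3. The forecaster thought that sulfur would donate less strongly than the oxygen of an enol ether. It judged that the extra vinyl group would dilute the electron poverty of the heterodiene. From these two points the forecaster guessed a figure for the barrier above the complex. The forecaster concluded that the transition state would be early because one bond would be barely started and the other still partial.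

Turning to the calculation, here the level is ωB97M-V/def2-TZVP//B3LYP-D3(BJ)/def2-SVP in the gas phase, energies are told in electronic energy and a barrier is measured from the complex of the two partners, save where something else is named. This step's numbers are for its exo transition state. How high is the climb? Keeping the structures of the saddle point and of the minima on both sides as B3LYP-D3(BJ)/def2-SVP gave them, the barrier in electronic energy above the complex of the two partners in the gas phase is 18.8 kcal/mol at B3LYP-D3(BJ)/def2-SVP, 22.6 kcal/mol at M06-2X/6-311+G(d,p), 16.6 kcal/mol at PBE0-D3(BJ)/def2-TZVP, 23.4 kcal/mol at ωB97X-D/def2-TZVP and 24.2 kcal/mol at ωB97M-V/def2-TZVP. The blind forecast of 22.0 kcal/mol for the barrier in electronic energy above the complex of the two partners at ωB97M-V/def2-TZVP//B3LYP-D3(BJ)/def2-SVP in the gas phase lies 2.2 kcal/mol under the calculated value. For the whole step the calculation finds a -28.9 kcal/mol reaction energy between the minima at the two ends of the path, in electronic energy at ωB97M-V/def2-TZVP//B3LYP-D3(BJ)/def2-SVP in the gas phase.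

Next, the frontier orbitals. Partner B offers the HOMO of partner B at -5.8 eV at B3LYP-D3(BJ)/def2-SVP, and partner A has the LUMO of partner A at -2.3 eV at B3LYP-D3(BJ)/def2-SVP. Across the two possible pairings, the gap from the HOMO of partner B to the LUMO of partner A at B3LYP-D3(BJ)/def2-SVP, 3.5 eV, is smaller than the gap from the HOMO of partner A to the LUMO of partner B at B3LYP-D3(BJ)/def2-SVP, 6.4 eV.

One convention before going on to charges and bond orders: by bond order is meant the Wiberg bond order in the IAO basis, by charge the IAO charge, at B3LYP-D3(BJ)/def2-SVP. How much charge has moved? Partner B has given up 0.25 e of charge at the transition state.

What does reaching the saddle-point geometry cost each partner? The electronic distortion energy of partner B at B3LYP-D3(BJ)/def2-SVP in the gas phase, 10.0 kcal/mol, is smaller than that of partner A, 15.7 kcal/mol. Set against that stands an electronic interaction energy of -16.2 kcal/mol between the two distorted partners at the transition state at B3LYP-D3(BJ)/def2-SVP in the gas phase.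

Now the two forming bonds. The optimised structure has C9-C8 at 1.95 Å at the transition state. The forecast of 2.15 Å for C9-C8 is 0.20 Å longer than the calculated value. The other new bond comes in with O3-C2 at 2.51 Å. The forecast of 2.60 Å for O3-C2 is 0.09 Å longer than the calculated value and counts as a hit. For scale, the path ends with C9-C8 at 1.53 Å at the product end of the path and O3-C2 at 1.41 Å.

In bond order, the saddle point has a bond order of 0.53 for C9-C8 at the transition state and a bond order of 0.15 for O3-C2. Elsewhere in the ring stand a bond order of 1.28 for C4-C7, a bond order of 1.38 for C9-C4 and a bond order of 1.51 for C7-O3.

How far have the two new bonds come? C9-C8 has covered 52% of the way to its product bond order, and O3-C2 has covered 16% of the way to its product bond order. The two forming bonds have made 34% of their change in bond order on average. Along the path the bonds change in one stage. The blind forecast that the transition state would be early holds: the saddle point is early.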